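`[H]/N=[C:8](\[N:2]=[C:7]=O)[CH:3]=C`

The ring of atoms in which the bonds change has four members at the saddle point, C3, C7, N2 and C8, and the step as drawn is `[H]/N=[C:8](\[N:2]=[C:7]=O)[CH:3]=C>>C=[CH:3][C:7](=O)[N:2]=[C:8]=N`. The bonds that change in this step: a carbon-carbon bond forms, a carbon-carbon bond breaks, a carbon-nitrogen single bond becomes a double bond and a carbon-nitrogen double bond becomes a single bond; the members of its class, steps that start from one molecule, drawn from two public data sets and recomputed here, share this pattern. The class takes in which changing bonds share an atom and leaves out all else in a structure; in size the members go up to 10 non-hydrogen atoms.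

Start with the reactant, `[H]/N=[C:8](/[CH:3]=C)[N:2]=[C:7]=O`. It is an open-chain molecule, and C8 is its hub, with three neighbours. C8 bears a doubly bonded nitrogen with one hydrogen, a vinyl group through C3, and N2 through a single bond. N2 carries no hydrogen and is double-bonded to C7, and C7 is double-bonded to oxygen, so N2, C7 and that oxygen make an isocyanate group. C3 has one hydrogen and a double bond to a methylene end. C3, C8, N2 and C7 run as an open chain in the reactant, with C3 and C7 at its two ends and no bond between them. C3-C7 forms and C8-C3 breaks: the vinyl group changes from C8 to C7. C8-N2 rises to a double bond, and N2-C7 drops to a single bond. New in the product, `C=[CH:3][C:7](=O)[N:2]=[C:8]=N`: C7 is now a carbonyl carbon bearing the vinyl group and N2, and C8, with no carbon left on it, bears two double bonds, one to N2 and one to the nitrogen with the hydrogen, a carbodiimide group.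

In this class one molecule passes through the saddle point; level, geometries and harmonic frequencies: B3LYP-D3(BJ)/def2-SVP; an ideal gas, 298.15 K, 1 atm; barriers count from the minimum at the reactant end of the path. To reach a free energy of activation the electronic barrier is corrected for zero-point energy, for thermal enthalpy and, through minus the temperature times its change, for entropy. This step's barrier goes from 69.7 kcal/mol in electronic energy to 67.9 kcal/mol in free energy: by -1.8 kcal/mol. 139 steps of the class are counted: their median correction is -2.2 kcal/mol, and four of five run from -4.0 kcal/mol to -0.6 kcal/mol; this step's correction lies inside that range. An estimate for a further step of the class: its electronic barrier with 2.2 kcal/mol taken off, give or take 1.8 kcal/mol; at least four counted steps in five bear that out. Applied here the rule yields 67.5 kcal/mol, the calculation 67.9 kcal/mol; that leaves 0.4 kcal/mol, which is inside the margin.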